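Notes to self on this step. The pyrone `COC(=O)[c:9]1[cH:7][cH:6][cH:5]c(=O)o1` is a six-membered ring with one oxygen in it. C9 sits on the ring oxygen and carries the ester group, while C5 sits next to the lactone carbonyl, with C7 and C6 between them. In `[CH:4]#[C:2]C(C)=O`, C2 carries the acetyl group and C4 is the terminal alkyne carbon with its hydrogen.

The step as drawn: `COC(=O)[c:9]1oc(=O)[cH:5][cH:6][cH:7]1.CC(=O)[C:2]#[CH:4]>>COC(=O)[C@@:9]12OC(=O)[C@@H:5]([CH:6]=[CH:7]1)[C:2](C(C)=O)=[CH:4]2`.

The step drawn here, read from left to right, is a Diels-Alder reaction of a 2-pyrone with an alkyne.

Two bonds form, C5-C2 and C9-C4. C6-C7 rises to a double bond, while C5-C6 and C7-C9 drop to single bonds and C2-C4 drops from a triple to a double bond. In the drawn product the lactone bridge joins C9 and C5 across the new ring, and the acetyl group stays on C2.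

The forecaster reasoned that both partners were electron-poor. It expected a mediocre orbital match and a barrier on the high side for a cycloaddition. The forecaster expected further cost from the lost delocalization in the pyrone ring and from the ester group at C9. The forecaster argued that the acetyl group would make C4 the more electrophilic alkyne end. It reasoned, mistakenly, that C9 would be the best nucleophilic partner in the diene, since the ring oxygen would donate into that terminus; such donation instead raises the nucleophilicity of the far terminus, C5. On the forecaster's premise, C9-C4 should then change before C5-C2 along the path. The forecaster pictured both new bonds as partly formed at the transition state. It expected that transition state to be central, and it expected the path to run in one stage.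

What follows is electronic energy at B3LYP-D3(BJ)/def2-SVP in the gas phase wherever nothing else is named, with each barrier counted from the complex of the two partners. Bond orders are Wiberg bond orders in the IAO basis.

Now along the path, reading C5-C2 and C9-C4 at each stop. At 2% of the stretch of the path in which the bonds change the electronic energy at B3LYP-D3(BJ)/def2-SVP in the gas phase is 11.4 kcal/mol above the complex of the two partners, with C5-C2 at 2.70 Å (bond order 0.05), C9-C4 at 2.54 Å (0.07).

Where does the transition state lie? The transition state lies at 40% of the stretch of the path in which the bonds change. The blind forecast that the transition state would be central does not hold: the two forming bonds have made 35% of their change in bond order at the transition state, on average: by that measure (under 40% early, over 60% late) it is early; where it lies on the way, in per cent of the stretch, is another measure.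

As for the sequence of the two forming bonds, the blind forecast that C9-C4 would change before C5-C2 along the path has the numbers leaning its way: they put C9-C4 ahead, though not by enough on every measure for a firm call.

How high is the saddle? The climb comes out as a barrier in electronic energy above the complex of the two partners at ωB97M-V/def2-TZVP//B3LYP-D3(BJ)/def2-SVP in the gas phase that comes to 24.8 kcal/mol. The calculation also has a barrier in electronic energy above the complex of the two partners at B3LYP-D3(BJ)/def2-SVP in the gas phase that comes to 22.8 kcal/mol. The blind forecast of 27.0 kcal/mol for the barrier in electronic energy above the complex of the two partners at B3LYP-D3(BJ)/def2-SVP in the gas phase lies 4.2 kcal/mol over the calculated value.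

The blind forecast that the path would run in one stage holds: the path runs in one stage.

Now C5-C2 and C9-C4 again. At 76% of the stretch of the path in which the bonds change the electronic energy at B3LYP-D3(BJ)/def2-SVP in the gas phase is 0.3 kcal/mol above the complex of the two partners, with C5-C2 at 1.90 Å (bond order 0.73), C9-C4 at 1.68 Å (0.86). The point at 76% of that stretch is not the path's end: its energy stands 29.5 kcal/mol above the minimum at the product end of the path. The step shows a reaction energy of -29.2 kcal/mol in electronic energy between the minima at the two ends of the path at B3LYP-D3(BJ)/def2-SVP in the gas phase.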